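What stays the same in both reactions? Each starts from a ring of six atoms, `O=C1CC=C[C@H](c2ccc(C(F)(F)F)cc2)O1` in one case and `O=C1CC=C[C@H](Cc2ccccc2)O1` in the other, and each ends with carbon dioxide and an open diene. With labels, the first reaction is `O=[C:4]1[CH2:5][CH:6]=[CH:9][C@H:2](c2ccc(C(F)(F)F)cc2)[O:1]1>>O=[C:4]=[O:1].FC(F)(F)c1ccc(/[CH:2]=[CH:9]\[CH:6]=[CH2:5])cc1`, and the second carries the same labels on the same reacting atoms. Two bonds break, C5-C4 and C2-O1. O1 and C4 leave as carbon dioxide, where O1-C4 rises to a double bond. In the chain left behind, C5-C6 and C9-C2 rise to double bonds and C6-C9 drops to a single bond.

One thing differs, the group on C2. In the 4-(trifluoromethyl)phenyl member, a carbon of the aromatic ring is bonded directly to C2. In the benzyl member, a methylene group stands between the ring and C2. The change therefore sits on a reacting atom, one that loses its bond to O1.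

What has to be known? How high is each barrier? Does the change at C2 reach only C2-O1, or also C5-C4, which has no direct link to C2? What charge does C2 carry on the way, and where does each reaction end?

Energies need a convention before anything else: barriers are counted from the reactant at its lowest located minimum; unless something else is named they are given in electronic energy, in the gas phase, at ωB97M-V/def2-TZVP//B3LYP-D3(BJ)/def2-SVP. On the first question, the calculation is plain: going from the 4-(trifluoromethyl)phenyl member to the benzyl member raises the barrier in electronic energy above the reactant at its lowest located minimum at ωB97M-V/def2-TZVP//B3LYP-D3(BJ)/def2-SVP in the gas phase by 6.7 kcal/mol, from 45.9 kcal/mol to 52.6 kcal/mol.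

A barrier is one number, so what lies behind it? The transition states come next, and their terms need defining: bond orders are Wiberg bond orders in the IAO basis and charges are IAO charges, at B3LYP-D3(BJ)/def2-SVP. The bond to ask about is C2-O1, set against C5-C4. Which of the two has moved further in each member? C2-O1 is further along than C5-C4 at the transition state of the 4-(trifluoromethyl)phenyl member, and at the transition state of the benzyl member, C5-C4 is less advanced than C2-O1. Where does each saddle point lie along the path? In the optimised structures, the transition state is central in both members. Do the two bonds differ in progress from one member to the other, and do the atoms of the departing unit differ in charge? The two members are about the same in the share of its change in bond order that C5-C4 has made, the share of its change in bond order that C2-O1 has made, the charge on C5, the charge on O1 and the charge on C4, all at the transition state.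

That leaves the atom that carries the change. What charge sits on C2 itself? The charge on C2 at the transition state of the 4-(trifluoromethyl)phenyl member, 0.04 e, is more negative than that at the transition state of the benzyl member, 0.07 e.

And where does each reaction end, once carbon dioxide and the diene have separated? The reaction energy in electronic energy between the separate, relaxed molecules of the two sides at ωB97M-V/def2-TZVP//B3LYP-D3(BJ)/def2-SVP in the gas phase for the benzyl member, 7.2 kcal/mol, is higher than that for the 4-(trifluoromethyl)phenyl member, 0.4 kcal/mol.

A sceptic has one more question: does the gap between the barriers hang on the method? The barrier in electronic energy above the reactant at its lowest located minimum at B3LYP-D3(BJ)/def2-SVP in the gas phase for the benzyl member, 46.2 kcal/mol, is higher than that for the 4-(trifluoromethyl)phenyl member, 38.0 kcal/mol.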